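Start with the two molecules as drawn. The diene `C[C:3]([CH:1]=[CH2:8])=[CH2:4]` carries a methyl group on C3, one of its two inner carbons; the other inner carbon, C1, bears only hydrogen, and both ends, C8 and C4, are plain methylene groups. Its partner `O=C/[CH:7]=[CH:5]/Cl` has one carbon-carbon double bond, C7-C5, with a group at each end: the aldehyde group sits on C7 and the chlorine on C5, on opposite sides of the double bond.

The product `C[C:3]1=[CH:1][CH2:8][C@@H:7](C=O)[C@H:5](Cl)[CH2:4]1` is a cyclohexene. To get there, C8-C7 forms and C4-C5 forms. C8-C1 drops to a single bond, C3-C4 drops to a single bond, and C7-C5 drops to a single bond. C1-C3 rises to a double bond, so the methyl group ends up on the ring alkene. The methylene end next to the methyl-bearing carbon joins the chlorine-bearing carbon, and the other methylene end joins the carbon with the aldehyde group. At the saddle point the reacting atoms form a ring of six atoms, the diene is s-cis, and the approach is exo.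

A synthetic chemist reading this wants one number: how high is the hill? And a second question comes with it: how does that number depend on the level named beside it? The saddle point and the minima on both sides were optimised once, and every other level is a single point on those structures. For what comes next, the level is B3LYP-D3(BJ)/def2-SVP in the gas phase and the energies are given in electronic energy, unless something else is named; a barrier is counted from the separated molecules.

The geometry's own level yields a barrier of 10.5 kcal/mol in electronic energy above the separated molecules at B3LYP-D3(BJ)/def2-SVP in the gas phase. On the same structures, the next entry is a barrier of 15.2 kcal/mol in electronic energy above the separated molecules at B3LYP-D3(BJ)/def2-TZVP//B3LYP-D3(BJ)/def2-SVP in the gas phase. Then comes a barrier of 17.6 kcal/mol in electronic energy above the separated molecules at M06-2X/def2-TZVP//B3LYP-D3(BJ)/def2-SVP in the gas phase. The calculation also gives a barrier of 18.3 kcal/mol in electronic energy above the separated molecules at ωB97M-V/def2-TZVP//B3LYP-D3(BJ)/def2-SVP in the gas phase. Two entries remain: a barrier of 14.9 kcal/mol in electronic energy above the separated molecules at ωB97X-D/def2-SVP//B3LYP-D3(BJ)/def2-SVP in the gas phase and a barrier of 19.5 kcal/mol in electronic energy above the separated molecules at ωB97X-D/def2-TZVP//B3LYP-D3(BJ)/def2-SVP in the gas phase.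

What does the ring closure return? The starting point is a reaction energy of -47.4 kcal/mol in electronic energy between the separate, relaxed molecules of the two sides at B3LYP-D3(BJ)/def2-SVP in the gas phase. Beside it stands a reaction energy of -38.8 kcal/mol in electronic energy between the separate, relaxed molecules of the two sides at B3LYP-D3(BJ)/def2-TZVP//B3LYP-D3(BJ)/def2-SVP in the gas phase. The third entry is a reaction energy of -45.8 kcal/mol in electronic energy between the separate, relaxed molecules of the two sides at M06-2X/def2-TZVP//B3LYP-D3(BJ)/def2-SVP in the gas phase. After that comes a reaction energy of -48.1 kcal/mol in electronic energy between the separate, relaxed molecules of the two sides at ωB97M-V/def2-TZVP//B3LYP-D3(BJ)/def2-SVP in the gas phase. The list closes with a reaction energy of -54.9 kcal/mol in electronic energy between the separate, relaxed molecules of the two sides at ωB97X-D/def2-SVP//B3LYP-D3(BJ)/def2-SVP in the gas phase and a reaction energy of -46.3 kcal/mol in electronic energy between the separate, relaxed molecules of the two sides at ωB97X-D/def2-TZVP//B3LYP-D3(BJ)/def2-SVP in the gas phase.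

Now the barrier shifts against the geometry's own level, in the same order. In electronic energy in the gas phase, the change from B3LYP-D3(BJ)/def2-SVP to B3LYP-D3(BJ)/def2-TZVP//B3LYP-D3(BJ)/def2-SVP raises the barrier, counted from the separated molecules, by 4.6 kcal/mol. In electronic energy in the gas phase, the change from B3LYP-D3(BJ)/def2-SVP to M06-2X/def2-TZVP//B3LYP-D3(BJ)/def2-SVP raises the barrier, counted from the separated molecules, by 7.1 kcal/mol. In electronic energy in the gas phase, the change from B3LYP-D3(BJ)/def2-SVP to ωB97M-V/def2-TZVP//B3LYP-D3(BJ)/def2-SVP raises the barrier, counted from the separated molecules, by 7.8 kcal/mol. In electronic energy in the gas phase, the change from B3LYP-D3(BJ)/def2-SVP to ωB97X-D/def2-SVP//B3LYP-D3(BJ)/def2-SVP raises the barrier, counted from the separated molecules, by 4.4 kcal/mol. In electronic energy in the gas phase, the change from B3LYP-D3(BJ)/def2-SVP to ωB97X-D/def2-TZVP//B3LYP-D3(BJ)/def2-SVP raises the barrier, counted from the separated molecules, by 8.9 kcal/mol.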